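`[CH3:7][OH:1].CC(C)CC/[CH:5]=[N:9]/C`

In the alcohol, C7 carries three hydrogens, H7 among them, and is joined to O1, which carries H1. In the imine, C5 carries one hydrogen and a branched five-carbon chain, N9 carries a methyl group, and C5 and N9 are joined by a double bond. The reaction as drawn is `[CH3:7][OH:1].CC(C)CC/[CH:5]=[N:9]/C>>[CH2:7]=[O:1].CC(C)CC[CH2:5][NH:9]C`. As drawn, from left to right, this step is an uncatalysed transfer of two hydrogens from an alcohol to an imine.

Two bonds form, H7-C5 and H1-N9, and two break, H7-C7 and O1-H1. C7-O1 rises to a double bond, and C5-N9 drops to a single bond. The saddle point and the minima on both sides were optimised at B3LYP-D3(BJ)/def2-SVP, and every other level named here is a single point on those structures. How high is the barrier at the level of the geometry? What does going to each other level do to it? And what energy separates the two sides of the step at each level?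

Here, energies are given in electronic energy at B3LYP-D3(BJ)/def2-SVP in the gas phase, unless something else is named, and a barrier is counted from the separated molecules. For a change of basis set alone, going from B3LYP-D3(BJ)/def2-SVP to B3LYP-D3(BJ)/def2-TZVP//B3LYP-D3(BJ)/def2-SVP, in electronic energy in the gas phase, raises the barrier, counted from the separated molecules, by 5.6 kcal/mol. Three further levels share that basis set, each with another functional. For the first of them, going from B3LYP-D3(BJ)/def2-SVP to PBE0-D3(BJ)/def2-TZVP//B3LYP-D3(BJ)/def2-SVP, in electronic energy in the gas phase, raises the barrier, counted from the separated molecules, by 3.3 kcal/mol. For the second, going from B3LYP-D3(BJ)/def2-SVP to M06-2X/def2-TZVP//B3LYP-D3(BJ)/def2-SVP, in electronic energy in the gas phase, raises the barrier, counted from the separated molecules, by 10.5 kcal/mol. For the third, going from B3LYP-D3(BJ)/def2-SVP to ωB97M-V/def2-TZVP//B3LYP-D3(BJ)/def2-SVP, in electronic energy in the gas phase, raises the barrier, counted from the separated molecules, by 10.5 kcal/mol. One level stays on the basis set of the geometry with yet another functional, and there going from B3LYP-D3(BJ)/def2-SVP to ωB97X-D/def2-SVP//B3LYP-D3(BJ)/def2-SVP, in electronic energy in the gas phase, raises the barrier, counted from the separated molecules, by 4.1 kcal/mol.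

The barriers themselves come next, in the same order. The starting figure is a barrier of 19.0 kcal/mol in electronic energy above the separated molecules at B3LYP-D3(BJ)/def2-SVP in the gas phase. Then comes a barrier of 24.6 kcal/mol in electronic energy above the separated molecules at B3LYP-D3(BJ)/def2-TZVP//B3LYP-D3(BJ)/def2-SVP in the gas phase. The three levels that share this basis set have a barrier of 22.3 kcal/mol in electronic energy above the separated molecules at PBE0-D3(BJ)/def2-TZVP//B3LYP-D3(BJ)/def2-SVP in the gas phase, then a barrier of 29.5 kcal/mol in electronic energy above the separated molecules at M06-2X/def2-TZVP//B3LYP-D3(BJ)/def2-SVP in the gas phase, and then a barrier of 29.5 kcal/mol in electronic energy above the separated molecules at ωB97M-V/def2-TZVP//B3LYP-D3(BJ)/def2-SVP in the gas phase. The final level has a barrier of 23.1 kcal/mol in electronic energy above the separated molecules at ωB97X-D/def2-SVP//B3LYP-D3(BJ)/def2-SVP in the gas phase.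

Now the two sides of the step, level by level in that order. The calculation starts from a reaction energy of -0.7 kcal/mol in electronic energy between the separate, relaxed molecules of the two sides at B3LYP-D3(BJ)/def2-SVP in the gas phase. Next stands a reaction energy of 2.5 kcal/mol in electronic energy between the separate, relaxed molecules of the two sides at B3LYP-D3(BJ)/def2-TZVP//B3LYP-D3(BJ)/def2-SVP in the gas phase. The three levels that share this basis set have a reaction energy of 2.4 kcal/mol in electronic energy between the separate, relaxed molecules of the two sides at PBE0-D3(BJ)/def2-TZVP//B3LYP-D3(BJ)/def2-SVP in the gas phase, then a reaction energy of 2.7 kcal/mol in electronic energy between the separate, relaxed molecules of the two sides at M06-2X/def2-TZVP//B3LYP-D3(BJ)/def2-SVP in the gas phase, and then a reaction energy of 1.5 kcal/mol in electronic energy between the separate, relaxed molecules of the two sides at ωB97M-V/def2-TZVP//B3LYP-D3(BJ)/def2-SVP in the gas phase. The final level has a reaction energy of -1.9 kcal/mol in electronic energy between the separate, relaxed molecules of the two sides at ωB97X-D/def2-SVP//B3LYP-D3(BJ)/def2-SVP in the gas phase.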